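I begin with the drawing. `[Pd:6](<-[P:1](C(C)(C)C)(C(C)(C)C)c1c(-c2ccccc2)cccc1)([CH2:4][CH2:3]c1cc(Cl)cc(Cl)c1-n1nc(c2c([nH]c(nc21)C)=O)CCCC)[Cl:5]>>[PdH:6]<-1(<-[P:1](C(C)(C)C)(c2ccccc2-c2ccccc2)C(C)(C)C)([Cl:5])<-[CH:3](=[CH2:4]1)c1c(c(cc(c1)Cl)Cl)-n1nc(c2c(=O)[nH]c(C)nc21)CCCC`

I start at the butyl chain on the far end. It hangs on a five-membered ring with two adjacent nitrogens. That ring is fused to a six-membered ring with a methyl, a carbonyl and two further nitrogens. I move on through the outer nitrogen of the five-membered ring to a phenyl ring. This ring carries two chlorines, and one of them sits beside the carbon that bears that nitrogen. The adjacent ring carbon holds C3. C3 carries H3 and one unnamed hydrogen. C3 is bonded to C4, and C4 sits on Pd6. At the start Pd6 bears a biphenylyl di-tert-butylphosphine and chloride. The step is a beta-hydride elimination at palladium. As drawn, Pd6-H3 forms, and C3-H3 breaks; C3 joins Pd6 as part of the bound alkene. A neural network potential named OrbMol v2 produced both energies and geometries.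

Does H3 touch the metal before the step begins? At the start H3 and C3 are held by Pd6 in an agostic contact that is not drawn. How do the groups lie around Pd6? On Pd6, C4 lies opposite P1 at the start and the former H3 opposite Cl5 at the end; forms with the ligands rearranged were not computed. How far along is H3 at the top of the barrier? C3-H3 goes from 1.23 Å in the starting form to 1.61 Å at the top of the barrier. Pd6-H3 is 1.54 Å at the top of the barrier and 1.50 Å in the final form. How does H3 sit between its two partners? The angle C3-H3-Pd6 runs from 91° at the top of the barrier to 73° in the final form. What do the two carbons do on the metal? Pd6-C3 moves from 2.28 Å in the starting form to 2.24 Å at the top of the barrier. Pd6-C4 reads 2.13 Å at the top of the barrier, against 2.01 Å in the starting form and 2.33 Å in the final form. What happens between them? In the starting form C4-C3 is 1.47 Å, at the top of the barrier 1.40 Å, in the final form 1.36 Å. Do the other two groups on Pd6 respond? Pd6-P1 goes from 2.42 Å in the starting form to 2.35 Å at the top of the barrier and to 2.30 Å in the final form. Pd6-Cl5 goes from 2.36 Å in the starting form to 2.40 Å at the top of the barrier and to 2.44 Å in the final form.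

OrbMol v2 was fitted to ωB97M-V/def2-TZVPD, and a small network trained at that level on similar steps corrected the electronic energies. Now I turn to the energies. Energies are gas-phase electronic energy, measured from the starting form, save where noted. I find an activation barrier of 1.6 kcal/mol in electronic energy, and I find a barrier that comes to 1.3 kcal/mol in free energy (298 K, one atmosphere, low modes treated after Grimme). The path started from a single initial conformer. Where does the end lie against the start? The end lies 2.1 kcal/mol below the start in electronic energy, and the free energy of the step at 298 K comes to -1.8 kcal/mol. The correction enters the electronic energy only, and the thermal terms are the potential's own. Zero-point energy is left out of the electronic energies, and a hydrogen moves in this step. One barrier of the step, forward or back, is near the error of the method. Just this one step of the cycle was computed.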